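The drawing holds two molecules and one product: `F/[CH:1]=[CH:6]/[CH:9]=[CH2:2].c1cncc(C[CH:4]=[O:3])c1>>F[C@@H:1]1[CH:6]=[CH:9][CH2:2][C@@H:4](Cc2cccnc2)[O:3]1`. Fluorine sits on C1, one end of the diene chain, and C2 at the other end is a methylene carbon. In the other molecule C4 is the aldehyde carbon, double-bonded to O3, and it carries a methylene group that links it to a pyridine ring.

As drawn, from left to right, this step is a hetero-Diels-Alder reaction of a diene with a heterodienophile.

Which bonds have to change to reach the product? C2-C4 forms and C1-O3 forms, so a six-membered ring of C1, C6, C9, C2, C4 and O3 closes in the product. C4-O3 drops to a single bond. C2-C9 and C6-C1 drop to single bonds, and C9-C6 rises to a double bond. The fluorine and the pyridine-bearing methylene group end up on the two ring carbons bonded to O3.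

Where was the path located? At the saddle point the reacting atoms form a ring of six atoms, and the shape is exo. That saddle point and the minima on both sides were optimised at B3LYP-D3(BJ)/def2-SVP, and every other level named here is a single point on those geometries.

How high is the barrier at the geometry's own level, and how much energy separates the two sides? The setting, unless another is named: electronic energy, B3LYP-D3(BJ)/def2-SVP, the gas phase, with a barrier measured from the separated molecules. Here the calculation finds a barrier of 14.9 kcal/mol in electronic energy above the separated molecules at B3LYP-D3(BJ)/def2-SVP in the gas phase. Beside it stands a reaction energy that comes to -36.4 kcal/mol in electronic energy between the separate, relaxed molecules of the two sides at B3LYP-D3(BJ)/def2-SVP in the gas phase.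

What becomes of these numbers at other levels? Two of the levels keep the basis set of the geometry's own level and change the functional. The first of them yields a barrier of 13.0 kcal/mol in electronic energy above the separated molecules at PBE0-D3(BJ)/def2-SVP//B3LYP-D3(BJ)/def2-SVP in the gas phase. Paired with it is a reaction energy that comes to -44.7 kcal/mol in electronic energy between the separate, relaxed molecules of the two sides at PBE0-D3(BJ)/def2-SVP//B3LYP-D3(BJ)/def2-SVP in the gas phase. How large is the shift in the barrier? In electronic energy in the gas phase, the change from B3LYP-D3(BJ)/def2-SVP to PBE0-D3(BJ)/def2-SVP//B3LYP-D3(BJ)/def2-SVP lowers the barrier, counted from the separated molecules, by 1.9 kcal/mol.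

And the second of these two levels? It brings a barrier of 18.1 kcal/mol in electronic energy above the separated molecules at ωB97X-D/def2-SVP//B3LYP-D3(BJ)/def2-SVP in the gas phase. Alongside comes a reaction energy that comes to -42.2 kcal/mol in electronic energy between the separate, relaxed molecules of the two sides at ωB97X-D/def2-SVP//B3LYP-D3(BJ)/def2-SVP in the gas phase. In electronic energy in the gas phase, the change from B3LYP-D3(BJ)/def2-SVP to ωB97X-D/def2-SVP//B3LYP-D3(BJ)/def2-SVP raises the barrier, counted from the separated molecules, by 3.2 kcal/mol.

The remaining two levels share one functional and differ in basis set. What does the first of this pair give? The saddle point stands at a barrier of 19.2 kcal/mol in electronic energy above the separated molecules at M06-2X/6-311+G(d,p)//B3LYP-D3(BJ)/def2-SVP in the gas phase. Next to that barrier stands a reaction energy that comes to -39.0 kcal/mol in electronic energy between the separate, relaxed molecules of the two sides at M06-2X/6-311+G(d,p)//B3LYP-D3(BJ)/def2-SVP in the gas phase. In electronic energy in the gas phase, the change from B3LYP-D3(BJ)/def2-SVP to M06-2X/6-311+G(d,p)//B3LYP-D3(BJ)/def2-SVP raises the barrier, counted from the separated molecules, by 4.3 kcal/mol.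

What does the other basis set give for this functional? The last single point delivers a barrier of 20.5 kcal/mol in electronic energy above the separated molecules at M06-2X/def2-TZVP//B3LYP-D3(BJ)/def2-SVP in the gas phase. With it goes a reaction energy that comes to -37.8 kcal/mol in electronic energy between the separate, relaxed molecules of the two sides at M06-2X/def2-TZVP//B3LYP-D3(BJ)/def2-SVP in the gas phase. In electronic energy in the gas phase, the change from B3LYP-D3(BJ)/def2-SVP to M06-2X/def2-TZVP//B3LYP-D3(BJ)/def2-SVP raises the barrier, counted from the separated molecules, by 5.6 kcal/mol.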